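The groups on and next to the reacting atoms can be read straight off the drawing: `Fc1cccc(-c2ccc([C:6]3=[CH:2][C:8](=[O:1])[C:10](=[O:5])[O:9]3)cc2)c1>>Fc1cccc(-c2ccc([C:6]([CH:2]=[C:8]=[O:1])=[O:9])cc2)c1.[C-:10]#[O+:5]`. The step drawn here, read from left to right, is a loss of carbon monoxide from a furan-2,3-dione to an alpha-oxoketene.

The reactant's heterocycle is a five-membered ring of four carbons and one oxygen. That oxygen is O9, bonded to C6 and to C10. C10 carries O5 as a carbonyl oxygen, which makes it the carbonyl carbon of a cyclic ester. Its other neighbour is C8, the ketone carbon of the ring, which carries O1. The two carbonyl carbons are bonded directly to each other. C2 lies between C8 and C6 and carries the one hydrogen of the ring. C6 carries the aryl group: a benzene ring joined at its para position to a second benzene ring, whose fluorine stands meta to the link between them.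

Two molecules stand on the product side. One is carbon monoxide, made of C10 and O5, drawn with a minus charge on C10 and a plus charge on O5. The other is an open chain that runs from the aryl group through C6, C2 and C8 to O1, with O9 on C6.

Two bonds break, O9-C10 and C10-C8, one on each side of C10 in the ring. No pair of atoms is newly joined. O9-C6 rises to a double bond, and C6 is a ketone carbon on the product side. C2-C6 drops to a single bond. C8-C2 rises to a double bond, and C8 is the central carbon of the ketene, with double bonds to C2 and to O1. C10-O5, double in the ring, is drawn as a triple bond in carbon monoxide.

A reaction energy is the difference between the separate, relaxed molecules of the two sides; the energies are electronic, in the gas phase; the geometries come from B3LYP-D3(BJ)/def2-SVP and stay the same at both levels. The reaction energy of this step is 22.6 kcal/mol at B3LYP-D3(BJ)/def2-SVP, 16.2 kcal/mol at B3LYP-D3(BJ)/def2-TZVP: the reaction energy shifts by -6.4 kcal/mol. For this class (350 counted steps), the shift has a median of -6.6 kcal/mol, eight of ten from -7.7 kcal/mol to -6.1 kcal/mol; this step, one of those counted, lies inside that span. As to a further step of the class, take 6.6 kcal/mol off its reaction energy at B3LYP-D3(BJ)/def2-SVP to estimate the one at B3LYP-D3(BJ)/def2-TZVP, usually to within 1.1 kcal/mol (how far the span above reaches from its median); the margin tells how well the one level can stand in for the other in this class, not how accurate either is. For this step the rule yields 22.6 kcal/mol less 6.6 kcal/mol, that is 16.0 kcal/mol, where B3LYP-D3(BJ)/def2-TZVP gives 16.2 kcal/mol; 0.2 kcal/mol apart, inside the margin.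

How often such an estimate holds was counted on some computed cases of the class; for further cases it may hold less often.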